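The question is this: how high is the barrier of `COC(=O)[C:2]#[N+:1][N-:7]C.CO/[CH:5]=[CH:4]/C>>COC(=O)[C:2]1=[N:1][N:7](C)[C@H:4](C)[C@H:5]1OC`, and what does its transition state look like?

The forecaster reasoned at the first look that the ester group would make C2 the electron-poor end of the dipole.

As drawn, from left to right, this step is a 1,3-dipolar cycloaddition of a nitrile imine to an alkene.

Partner A is `C[N-:7][N+:1]#[C:2]C(=O)OC`, which bears N1, C2 and N7, and partner B is `C/[CH:4]=[CH:5]/OC`, which bears C4 and C5. N1 stands between C2 and N7 in partner A. C2 carries the ester group and N7 carries a methyl group. In partner B, C5 bears the methoxy group and C4 bears a methyl group. Two bonds form, C2-C5 and N7-C4, and these close a five-membered ring of C2, N1, N7, C4 and C5. C5-C4, drawn double in partner B, drops to a single bond. C2-N1 is drawn triple in partner A and double in the product.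

The forecaster reasoned that N7 with its methyl would be the electron-richer terminus. It reasoned that the methoxy group should push electron density onto C4 and leave C5 relatively electron-poor. The forecaster concluded that joining C2 to C5 would be an electronically mismatched pairing. That mismatch should raise the barrier above that of a well-matched addition. The forecaster argued that organising the two partners into one ring would add a further entropic cost to the barrier above the complex. The mismatch should also make the two bonds form more evenly, since neither pairing should have a strong head start. The forecaster expected C2-C5 to be somewhat shorter than N7-C4 at the transition state, since carbon-carbon bond formation from the dipole carbon should tend to lead. Both distances should stay well above their product values. The forecaster pictured a ring only partly closed at the saddle point and placed this point in the middle of the path.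

The calculation now takes over, beginning with the shape of the path. Along the path the bonds change in one stage. The saddle point on it has a single imaginary frequency of 289i cm-1. C2-C5 makes up 74% of the stretching of the two forming bonds in the imaginary mode, and N7-C4 makes up 26% of the stretching of the two forming bonds in the imaginary mode.

What are the two distances at this point? For the contact between the two carbons, the optimised structure has C2-C5 at 2.24 Å at the transition state, and the forecast of 2.25 Å for C2-C5 proved 0.01 Å too long, which counts as a hit. The contact between nitrogen and carbon comes next, with N7-C4 at 2.52 Å; the forecast of 2.40 Å for N7-C4 proved 0.12 Å too short, which counts as a hit. At the other end of the path the finished ring has C2-C5 at 1.52 Å at the product end of the path and N7-C4 at 1.47 Å.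

How far have the bonds come at the saddle point? Charges are IAO charges and bond orders are Wiberg bond orders in the IAO basis, at B3LYP-D3(BJ)/def2-SVP. The two new contacts show C2-C5 with a bond order of 0.27 at the transition state and N7-C4 with a bond order of 0.17. Beside them stand C2-N1 with a bond order of 1.89, C5-C4 with a bond order of 1.58 and N7-N1 with a bond order of 1.54. C2-C5 stands at 27% of its change in bond order, and N7-C4 stands at 18% of its change in bond order. The two forming bonds have made 23% of their change in bond order on average. The blind forecast that the transition state would be central does not hold: the saddle point is early.

The energies remain, and the convention for them comes first: energies are given in free energy (harmonic, 1 M) at ωB97M-V/def2-TZVP//B3LYP-D3(BJ)/def2-SVP in the gas phase and a barrier is counted from the complex of the two partners, unless something else is named.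

Which frontier orbitals face each other across the two partners? The calculation places the HOMO of partner B at -5.8 eV at B3LYP-D3(BJ)/def2-SVP opposite the LUMO of partner A at -1.3 eV at B3LYP-D3(BJ)/def2-SVP. The gap from the HOMO of partner B to the LUMO of partner A at B3LYP-D3(BJ)/def2-SVP, 4.6 eV, is smaller than the gap from the HOMO of partner A to the LUMO of partner B at B3LYP-D3(BJ)/def2-SVP, 7.4 eV. The electrons at the saddle point are shared out accordingly: partner B has given up 0.10 e of charge at the transition state, and partner A has taken up 0.10 e of charge at the transition state.

What does it cost to bring the two molecules into their saddle-point shapes? The electronic distortion energy of partner B at B3LYP-D3(BJ)/def2-SVP in the gas phase, 5.9 kcal/mol, is smaller than that of partner A, 14.7 kcal/mol. The 14.7 kcal/mol of electronic energy to distort partner A, the 5.9 kcal/mol of electronic energy to distort partner B and the electronic interaction energy of -15.8 kcal/mol between them add up to the barrier of 4.8 kcal/mol in electronic energy above the separated molecules at B3LYP-D3(BJ)/def2-SVP in the gas phase.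

Over the whole step the calculation arrives at a reaction energy that comes to -55.4 kcal/mol between the minima at the two ends of the path, in free energy (harmonic, 1 M) at ωB97M-V/def2-TZVP//B3LYP-D3(BJ)/def2-SVP in the gas phase. For the climb itself the answer to the question is a barrier of 15.2 kcal/mol above the complex of the two partners, in free energy (harmonic, 1 M) at ωB97M-V/def2-TZVP//B3LYP-D3(BJ)/def2-SVP in the gas phase. The blind forecast of 17.0 kcal/mol for the barrier in free energy (harmonic, 1 M) above the complex of the two partners at ωB97M-V/def2-TZVP//B3LYP-D3(BJ)/def2-SVP in the gas phase proved 1.8 kcal/mol too high, which counts as a hit.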